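Bonds to make, reading `Fc1ccc([C:9]#[N+:7][S-:5])cc1.CC(C)(C)[C:6]#[CH:1]>>CC(C)(C)[c:6]1[s:5][n:7][c:9](-c2ccc(F)cc2)[cH:1]1` from left to right: C9-C1 and S5-C6. C9-N7 and C1-C6 are triple bonds as drawn, and each ends as a bond of the new ring.

As drawn, from left to right, this step is a 1,3-dipolar cycloaddition of a nitrile sulfide to an alkyne.

Start with the nitrile sulfide. It is a benzene ring with fluorine on one carbon and, para to that fluorine, C9. C9 holds a triple bond to N7, and N7 holds a single bond to S5. As drawn, N7 has a formal plus charge and S5 a formal minus charge. So the part of this molecule that reacts is a chain of three atoms, C9, N7 and S5, with the aryl group on C9 and nothing on S5 beyond its bond to N7.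

Now the alkyne, tert-butylacetylene. It is a terminal alkyne: C1 is the end carbon and bears a hydrogen, while C6 is the inner carbon and bears a tert-butyl group, a central carbon with three methyl groups. The triple bond between C1 and C6 is the only multiple bond in this molecule.

Note the pairing as drawn, since it is easy to mix up later. C9, the carbon end of the chain, bonds to C1, the alkyne carbon with the hydrogen. S5, the sulfur end, bonds to C6, the alkyne carbon with the tert-butyl group. N7 gains no new partner and stays attached to both S5 and C9. No bond breaks outright in this step.

The product is an isothiazole, a new five-membered ring of three carbons, one nitrogen and one sulfur. In it, C9 bears the para-fluorophenyl group, C1 its hydrogen and C6 the tert-butyl group, while N7 and S5 carry no formal charge. The benzene ring with its fluorine and the tert-butyl group stand unchanged on both sides of the arrow.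

Both barriers count from the separated molecules, at B3LYP-D3(BJ)/def2-SVP, with geometries and harmonic frequencies of that level, as ideal gases at 298.15 K and 1 atm each; in this class two molecules meet at the saddle point. A Gibbs free energy of activation adds to the electronic barrier the changes in zero-point energy, thermal enthalpy and, times minus the temperature, entropy. 6.4 kcal/mol in electronic energy, 18.1 kcal/mol in free energy: a correction of +11.7 kcal/mol. The entropy term alone comes to +11.4 kcal/mol: at the saddle point two molecules move as one unit, and free motion has turned into vibration. In the 337 reactions counted for this class the median correction is +12.0 kcal/mol, four in five from +10.6 kcal/mol to +13.8 kcal/mol; here it lies inside that range. A margin of 1.8 kcal/mol around the electronic barrier plus 12.0 kcal/mol took in at least four in five of these reactions: keep it for a further reaction. Here: 6.4 kcal/mol plus 12.0 kcal/mol makes 18.4 kcal/mol, against 18.1 kcal/mol computed: 0.3 kcal/mol apart, inside the margin.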